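`[BH3-:9][NH3+:8].C[C@@H](CC#N)[CH:2]=[O:7]`

Which bonds, among H8-O7, H9-C2, H8-N8 and B9-H9, have to be made and which broken in `[BH3-:9][NH3+:8].C[C@@H](CC#N)[CH:2]=[O:7]>>[BH2:9][NH2:8].C[C@@H](CC#N)[CH2:2][OH:7]`?

The step drawn here, read from left to right, is a transfer of two hydrogens from an amine borane to a carbonyl group.

H8-O7 and H9-C2 form; H8-N8 and B9-H9 break. The reactant side holds two molecules. One is the amine borane, in which B9 is bonded to N8, with a formal negative charge on B9 and a formal positive charge on N8; three hydrogens sit on each of these atoms, among them H9 on B9 and H8 on N8. The other is an aldehyde whose chain carries a methyl branch and a cyano group; its carbonyl carbon C2 bears one hydrogen, and its oxygen O7 bears none. The product side also holds two molecules. The boron-nitrogen product has two hydrogens on B9 and two on N8, and both atoms are drawn neutral. The other product is a primary alcohol. C2-O7 drops to a single bond, C2 bears the former H9 beside its original hydrogen, and O7 carries the former H8 as its hydroxyl hydrogen.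

The class is one in which two molecules become two others; a single level serves throughout, B3LYP-D3(BJ)/def2-SVP in the gas phase, for geometries and harmonic frequencies too; both reaction energies are differences between the separate, relaxed molecules of the two sides, product side less reactant side. This step's reaction energy is -22.6 kcal/mol in electronic energy and -20.9 kcal/mol with zero-point energy: a correction of +1.7 kcal/mol. The correction is a change in zero-point energy, the energy that every vibration keeps even at absolute zero: the product side's less the reactant side's. Over 2,071 computed steps of every class in which two molecules become two others (up to 23 non-hydrogen atoms), around a median of +1.2 kcal/mol, four in five of the corrections lie from -0.2 kcal/mol to +1.8 kcal/mol; a step of an unknown class can go by this: add 1.2 kcal/mol to its electronic reaction energy, give or take 1.4 kcal/mol. A step run backwards has the opposite correction, though, so that estimate holds only for steps like those counted. In this class by itself 296 steps are counted: a median correction of +1.7 kcal/mol, with four in five from +1.1 kcal/mol to +2.2 kcal/mol; this step lies inside that range. The finer rule puts the reaction energy with zero-point energy of a further step of the class at its electronic reaction energy plus 1.7 kcal/mol, margin 0.6 kcal/mol (how far that range reaches from its median); the two margins come from how far the corrections scatter; the error of the level itself is in neither. The coarser rule, worked on this step, gives -21.4 kcal/mol where the calculation has -20.9 kcal/mol: 0.5 kcal/mol apart, inside the coarser rule's margin of 1.4 kcal/mol. With the class's median, -22.6 kcal/mol plus 1.7 kcal/mol, the estimate for this step, -20.9 kcal/mol, meets the computed value to the tenth; the nearer estimate is the class's.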